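`CC(C)/[N:6]=[C:8](\C)[N-:7][N+:5]#[C:2]c1ccoc1`

Student: What happens to this ring closure when the 3-furyl group on C2 is swapped for a cyclobutyl group?

Tutor: Let us begin with what stays the same. Both reactants have the same chain of atoms, running from C2 through N5 and N7 to C8 and on to N6. C8 carries a methyl group and N6 an isopropyl group. Here are the two reactions as drawn, the 3-furyl member `CC(C)/[N:6]=[C:8](\C)[N-:7][N+:5]#[C:2]c1ccoc1>>CC(C)[n:6]1[c:8](C)[n:7][n:5][c:2]1-c1ccoc1` and the cyclobutyl member `CC(C)/[N:6]=[C:8](\C)[N-:7][N+:5]#[C:2]C1CCC1>>CC(C)[n:6]1[c:8](C)[n:7][n:5][c:2]1C1CCC1`. Read along the chain in either one. C2 is triply bonded to N5, and C8 is doubly bonded to N6. The two ends of the chain meet when one new bond forms, C2-N6, and the product has a ring of five atoms: C2, N5, N7, C8 and N6. The methyl and isopropyl groups sit in the same places in both products.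

Now for what differs. The one change sits directly on C2, an atom that gains a bond in this step. So the group is attached right at the reacting centre, and three questions open up. How high is each barrier? What does each transition state look like? Where does each step end?

Take the barrier, and with it the convention for the energies. The setting, unless another is named: electronic energy, ωB97M-V/def2-TZVP//B3LYP-D3(BJ)/def2-SVP, the gas phase, with a barrier measured from the minimum at the reactant end of the path. For the swap on C2, going from the 3-furyl member to the cyclobutyl member lowers the barrier in electronic energy above the minimum at the reactant end of the path at ωB97M-V/def2-TZVP//B3LYP-D3(BJ)/def2-SVP in the gas phase by 1.5 kcal/mol, from 3.1 kcal/mol to 1.6 kcal/mol.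

Next come the two transition states. The bond to ask about is C2-N6, the new bond at the atom that carries the group. How far has it come in each member, and what charges sit on its two atoms? Charges are IAO charges and bond orders are Wiberg bond orders in the IAO basis, at B3LYP-D3(BJ)/def2-SVP. In the calculation, the transition state is early in both members, and the two members are about the same in the share of its change in bond order that C2-N6 has made, the charge on C2 and the charge on N6, all at the transition state.

That leaves the far end of the path, where each five-membered ring is complete. Comparing the two products with their reactants, the reaction energy in electronic energy between the minima at the two ends of the path at ωB97M-V/def2-TZVP//B3LYP-D3(BJ)/def2-SVP in the gas phase for the 3-furyl member, -61.1 kcal/mol, is lower than that for the cyclobutyl member, -56.6 kcal/mol.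

For a second reading of the barriers, the 3-furyl member has a barrier of 4.1 kcal/mol in electronic energy above the minimum at the reactant end of the path at B3LYP-D3(BJ)/def2-SVP in the gas phase for the 3-furyl member. Beside it, the cyclobutyl member has a barrier of 3.0 kcal/mol in electronic energy above the minimum at the reactant end of the path at B3LYP-D3(BJ)/def2-SVP in the gas phase for the cyclobutyl member.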